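Let us put the difluoromethyl case on the board as drawn: `C[C:7](C)=[C:5]=O.C[C:9]#[C:2]C(F)F>>C[C:7]1(C)[C:5](=O)[C:9](C)=[C:2]1C(F)F`. The ketene `C[C:7](C)=[C:5]=O` carries two methyl groups on C7, and C5 is the carbon that holds the oxygen. The alkyne `C[C:9]#[C:2]C(F)F` has a methyl group on C9 and the difluoromethyl group on C2. Next to it we write the bromo case: `C[C:7](C)=[C:5]=O.C[C:9]#[C:2]Br>>C[C:7]1(C)[C:5](=O)[C:9](C)=[C:2]1Br`. The ketene does not change, C9 keeps its methyl group, and a bromine atom now stands on C2. That is the one change we have made, and it sits directly on a reacting atom: C2 is one end of the new bond C7-C2. The second new bond is C5-C9. C7-C5 drops to a single bond, and C9-C2 stays on as the ring's double bond. Both products are drawn as four-membered rings holding one ketone.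

What might the group on C2 do? The forecaster pictured the alkyne attacking C5 through its pi system, with C7 closing onto C2 only later. It reasoned that C2 would carry positive character on the way. It thought bromine would stabilise that charge by pushing lone-pair density toward C2. It argued that the difluoromethyl group would pull electron density through the sigma framework and would offer no lone-pair donation. The forecaster concluded that the bromo member would have the lower barrier, and it guessed how far apart the two barriers would lie.

Energies are given in electronic energy at ωB97M-V/def2-TZVP//B3LYP-D3(BJ)/def2-SVP in the gas phase, unless something else is named, and a barrier is counted from the complex of the two partners. The blind forecast that the bromo member would have the lower barrier holds: the barrier in electronic energy above the complex of the two partners at ωB97M-V/def2-TZVP//B3LYP-D3(BJ)/def2-SVP in the gas phase for the difluoromethyl member, 33.8 kcal/mol, is higher than that for the bromo member, 31.3 kcal/mol. On the separation of the two members, the blind forecast of 3.0 kcal/mol for the gap by which the bromo member would lie below the other, both barriers taken in electronic energy above the complex of the two partners at ωB97M-V/def2-TZVP//B3LYP-D3(BJ)/def2-SVP in the gas phase, came out 0.5 kcal/mol too large, which counts as a hit. The barrier in electronic energy above the complex of the two partners at ωB97M-V/def2-TZVP//B3LYP-D3(BJ)/def2-SVP in the gas phase of the difluoromethyl member lies 2.5 kcal/mol above that of the bromo member.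

Now we take each transition state in turn. The bond orders are of Wiberg's kind, in the IAO basis and the charges are IAO charges, at B3LYP-D3(BJ)/def2-SVP. The bond to ask about is C7-C2, which reaches the carbon carrying the changed group, and we hold it against C5-C9. C5-C9 is further along than C7-C2 at the transition state of the bromo member, and at the transition state of the difluoromethyl member, C7-C2 is less advanced than C5-C9. The transition state is early in both members. The two members are about the same in the share of its change in bond order that C7-C2 has made, the share of its change in bond order that C5-C9 has made, the charge on C7 and the charge on C5, all at the transition state.

What differs sits on the two alkyne carbons. Turning to the carbon that carries the changed group, the charge on C2 at the transition state of the difluoromethyl member, 0.00 e, is more positive than that at the transition state of the bromo member, -0.14 e. By these charges, the forecaster's guess that C2 would carry positive character does not hold at the transition state. For the other alkyne carbon, the charge on C9 at the transition state of the bromo member, 0.00 e, is more negative than that at the transition state of the difluoromethyl member, 0.04 e.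

At the end of each path stand the products `CC1=C(C(F)F)C(C)(C)C1=O` and `CC1=C(Br)C(C)(C)C1=O`, and the reaction energy in electronic energy between the minima at the two ends of the path at ωB97M-V/def2-TZVP//B3LYP-D3(BJ)/def2-SVP in the gas phase for the difluoromethyl member, -41.9 kcal/mol, is higher than that for the bromo member, -49.0 kcal/mol. Last on the board stand a 29.6 kcal/mol barrier in electronic energy above the complex of the two partners at B3LYP-D3(BJ)/def2-SVP in the gas phase for the difluoromethyl member and a 25.5 kcal/mol barrier in electronic energy above the complex of the two partners at B3LYP-D3(BJ)/def2-SVP in the gas phase for the bromo member.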